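A: Look at what sits on the reacting atoms in `C[S:2][O:7][C:1](C)(C)[C:8]#[C:4]c1ccco1>>C[S@:2](=[O:7])[C:4](c1ccco1)=[C:8]=[C:1](C)C`: a 2-furyl group on C4, two methyl groups on C1 and a methyl group on S2.

B: What has to change in the drawing?

A: C4-S2 forms and C1-O7 breaks. C8-C1 rises to a double bond, O7-S2 rises to a double bond, and C4-C8 drops from a triple to a double bond. At the transition state, S2, O7, C1, C8 and C4 form a ring of five atoms.

B: And the second member?

A: Its reactant is `C[S:2][O:7][C:1](C)(C)[C:8]#[C:4]c1c(F)c(F)c(F)c(F)c1F`. The chain is untouched, and a pentafluorophenyl group replaces the 2-furyl group on C4. That is the one change, and it sits directly on an atom that forms a new bond.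

B: What would one look for from the structures alone?

A: The forecaster reasoned that sulfur would reach for C4 as the nucleophilic partner. It expected C4 to develop some negative character. The forecaster expected the pentafluorophenyl group to make C4 more electrophilic and to stabilise that charge. It expected the 2-furyl group to push density into the alkyne and make C4 less willing to accept sulfur. The forecaster concluded that the pentafluorophenyl member would have the lower barrier, and it guessed the size of the gap. The setting, unless another is named: electronic energy, ωB97M-V/def2-TZVP//B3LYP-D3(BJ)/def2-SVP, the gas phase, with a barrier measured from the minimum at the reactant end of the path. On the direction, the blind forecast that the pentafluorophenyl member would have the lower barrier does not hold: the barrier in electronic energy above the minimum at the reactant end of the path at ωB97M-V/def2-TZVP//B3LYP-D3(BJ)/def2-SVP in the gas phase for the pentafluorophenyl member, 23.1 kcal/mol, is higher than that for the 2-furyl member, 20.9 kcal/mol. The blind forecast of 2.5 kcal/mol for the gap by which the pentafluorophenyl member would lie below the other, both barriers taken in electronic energy above the minimum at the reactant end of the path at ωB97M-V/def2-TZVP//B3LYP-D3(BJ)/def2-SVP in the gas phase, came out 4.7 kcal/mol too large.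

B: State the barriers once more, from one member to the other.

A: The barrier in electronic energy above the minimum at the reactant end of the path at ωB97M-V/def2-TZVP//B3LYP-D3(BJ)/def2-SVP in the gas phase of the 2-furyl member lies 2.2 kcal/mol below that of the pentafluorophenyl member.

B: The group stands on C4. What does the new bond to sulfur look like in each transition state?

A: The 2-furyl member shows C4-S2 measuring 2.40 Å at the transition state of the 2-furyl member. The pentafluorophenyl member shows C4-S2 measuring 2.43 Å at the transition state of the pentafluorophenyl member.

B: And the bond at the other end of the ring, C1-O7?

A: The bond orders are of Wiberg's kind, in the IAO basis, at B3LYP-D3(BJ)/def2-SVP. For that bond and for the progress of both, the two members are about the same in the C1-O7 distance, the mean share of their change in bond order that the two forming and breaking bonds have made and the synchronicity, all at the transition state.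

B: Where does the saddle point sit along the path?

A: The transition state is central in both members.

B: And where does the step end?

A: The reaction energy in electronic energy between the minima at the two ends of the path at ωB97M-V/def2-TZVP//B3LYP-D3(BJ)/def2-SVP in the gas phase for the 2-furyl member, -1.1 kcal/mol, is lower than that for the pentafluorophenyl member, 0.5 kcal/mol.

B: Last, what are the barriers on the geometry's own level?

A: The 2-furyl member comes to a barrier of 18.2 kcal/mol in electronic energy above the minimum at the reactant end of the path at B3LYP-D3(BJ)/def2-SVP in the gas phase for the 2-furyl member. The pentafluorophenyl member comes to a barrier of 19.7 kcal/mol in electronic energy above the minimum at the reactant end of the path at B3LYP-D3(BJ)/def2-SVP in the gas phase for the pentafluorophenyl member.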